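Bonds first, and here is the step: `[Au+:4]<-1(<-[P:6](C)(c2ccccc2)C)<-[C:5](C)#[C:2]1c1cc(cc(c1[OH:7])[C@@]1([OH:1])c2c(c(C(F)(F)F)ccc2)NC1=O)Cl>>[Au:4](<-[P:6](C)(C)c1ccccc1)[c:2]1[c:5](C)[oH+:7]c2c(cc(cc12)Cl)[C@@]1(C(Nc2c1cccc2C(F)(F)F)=O)[OH:1]`. By the drawing, C5-O7 forms, and Au4-C5 breaks. An arrow shows a ligand atom that lends electrons to the metal, and neighbouring carbons with arrows are held side-on as one unit. The neural network potential OrbMol v2 yielded the structures and energies.

Start with the metal. At the start Au4 carries dimethylphenylphosphine. The alkyne C2-C5 carries a methyl group on C5 and the aryl ring on C2. On that ring, the carbon bearing the phenol oxygen O7, with its H7, lies between the carbon bearing the alkyne and the carbon bearing the oxindole. A chlorine sits on the same ring. The oxindole carbon holds the hydroxyl oxygen O1, and a trifluoromethyl group sits on the benzene ring of the oxindole. The step is the attack of an ortho heteroatom on an aryl alkyne bound to gold. In the drawn end, O7 sits in a new furan ring fused to the aryl ring, still holds H7, and gold sits on C2. The complex holds a single positive charge overall, and the counterion was left out.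

The drawing leaves several questions open. How far has ring closure gone at the transition state, and how far has gold left C5? Does gold tighten onto C2 this early? What happens to the alkyne carbons and the angles around gold? Does H7 reach O1 along the way?

At the saddle point C5-O7 is 1.84 Å, in the product form 1.51 Å. Au4-C5 is 2.95 Å in the transition structure, against 2.29 Å in the reactant form and 3.05 Å in the product form. Au4-C2 measures 2.09 Å at the transition state, against 2.25 Å in the reactant form and 2.07 Å in the product form. At the transition state C2-C5 is 1.29 Å; it is 1.23 Å in the reactant form and 1.33 Å in the product form. At the transition state the angle Au4-C2-C5 comes to 120°; it is 76° in the reactant form and 126° in the product form. At the transition state the angle P6-Au4-C2 is 178°, in the product form 179°. The contact H7···O1 is 1.8 Å in the reactant form, 1.7 Å in the transition state and 1.6 Å in the product form.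

OrbMol v2 was fitted to ωB97M-V/def2-TZVPD; a small network taught at this level on similar steps corrected its electronic energies. Now for the energies. The zero is the first minimum, in gas-phase electronic energy. The step takes a climb of 14.1 kcal/mol to the saddle point. One starting conformer lies behind the barrier. The second minimum sits 11.6 kcal/mol above the first. The profile also holds 2.5 kcal/mol for the reverse step. In one direction, forward or back, the barrier is near the method's error.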